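`CO[B:6](OC)[CH2:7][C:2](c1cccc(Cl)c1)=[O:1]`

Look at the groups first. C2 is a carbonyl carbon: it carries O1 through a double bond, a phenyl ring with a chlorine at the meta position, and the methylene carbon C7. C7 bears two hydrogens and is bonded to both C2 and B6. B6 bears C7 and two methoxy groups, each joined to boron through its oxygen. Here is the reaction as drawn: `CO[B:6](OC)[CH2:7][C:2](c1cccc(Cl)c1)=[O:1]>>CO[B:6](OC)[O:1][C:2](c1cccc(Cl)c1)=[CH2:7]`.

As drawn, from left to right, this step is a 1,3-shift of boron from carbon to oxygen in an alpha-boryl ketone.

How many molecules take part? One, and the drawing shows the connection you need: the chain runs B6, C7, C2, O1, with boron at one end and oxygen at the other. Are there charges to keep track of? None: both structures are drawn with neutral atoms throughout.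

Now, which bonds change? Start at boron. B6 has three neighbours on the left of the arrow and three on the right, with one neighbour exchanged: B6-C7 breaks and B6-O1 forms. What happens along the rest of the chain? C7-C2 is drawn as a single bond in the reactant and rises to a double bond. C2-O1 is drawn as a double bond in the reactant and drops to a single bond.

And what stays untouched? The two methoxy groups remain on B6, the chlorophenyl ring remains on C2, and the chlorine remains on its ring.

What is new in the product? It has a boron-oxygen bond and a carbon-carbon double bond. O1 now links C2 to B6, boron bears three oxygens, and C7 is a terminal methylene carbon.

In this class one molecule passes through the saddle point; level, geometries and harmonic frequencies: B3LYP-D3(BJ)/def2-SVP, gas phase; both barriers count from the reactant at its lowest located minimum.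

Vibrations keep half a quantum each even at absolute zero: the zero-point energy; its change on the way to the saddle point goes into the barrier.

The barrier goes from 29.2 kcal/mol in electronic energy to 27.1 kcal/mol with zero-point energy: by -2.1 kcal/mol.

Over 59 counted reactions of the class: a median of -0.8 kcal/mol, -2.0 kcal/mol to -0.1 kcal/mol for four in five.

Among these reactions a correction of -0.8 kcal/mol brought the electronic barrier to the one with zero-point energy, within a margin of 1.2 kcal/mol, in at least four cases in five.

29.2 kcal/mol less 0.8 kcal/mol leaves 28.4 kcal/mol; computed: 27.1 kcal/mol; the gap, 1.3 kcal/mol, lies outside the margin.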